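`C/[N+:4]([O-:1])=[CH:2]/C1CC1.N#CC[CH:7]=[CH2:5]`

The bonds I have to make are C2-C7 and O1-C5, and this is the reaction as drawn: `C/[N+:4]([O-:1])=[CH:2]/C1CC1.N#CC[CH:7]=[CH2:5]>>C[N:4]1[O:1][CH2:5][C@H:7](CC#N)[C@@H:2]1C1CC1`. The step drawn here, read from left to right, is a 1,3-dipolar cycloaddition of a nitrone to an alkene. On the left stands the nitrone. N4 carries a methyl group and a formal positive charge, O1 carries a formal negative charge, and C2, double-bonded to N4, holds one hydrogen and a cyclopropyl group. Its partner is a terminal alkene: C5 is a bare methylene end, and C7 holds one hydrogen and a cyanomethyl group. On the right stands one molecule, an isoxazolidine. It has a five-membered ring of one oxygen, one nitrogen and three carbons, with the oxygen and the nitrogen bonded to each other. The new bond C2-C7 joins the nitrone carbon to the inner alkene carbon, and the new bond O1-C5 joins the nitrone oxygen to the methylene end. Nothing breaks outright: C2-N4 drops to a single bond, and C7-C5 drops to a single bond. N4 and O1 carry no formal charge in the product. C2 now holds a hydrogen, the cyclopropyl group, N4 and C7, while C7 holds a hydrogen, the cyanomethyl group, C2 and C5. Both are drawn with defined stereochemistry. The comparison is of electronic energies in the gas phase; both levels are run on one set of geometries, from B3LYP-D3(BJ)/def2-SVP; reaction energies are differences between the separate, relaxed molecules of the two sides. This step's reaction energy is -30.3 kcal/mol at M06-2X/def2-TZVP and -32.0 kcal/mol at ωB97M-V/def2-TZVP: a shift of -1.7 kcal/mol. Over 482 counted steps of this class, the median shift is -1.6 kcal/mol, with eight of ten between -2.5 kcal/mol and -0.8 kcal/mol; among those counted, this step lies inside that span. As to a further step of the class, the reaction energy at ωB97M-V/def2-TZVP is estimated as the one at M06-2X/def2-TZVP less 1.6 kcal/mol, allowing 0.9 kcal/mol, that span's farthest reach from its median; the margin tells how well the one level can stand in for the other in this class, not how accurate either is. Worked on this step, -30.3 kcal/mol less 1.6 kcal/mol makes -31.9 kcal/mol, against -32.0 kcal/mol at ωB97M-V/def2-TZVP; the difference, 0.1 kcal/mol, is inside the margin.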